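Start at the reactant end of the path, with both molecules as drawn and every bond still in its place. One molecule is `FC(F)(F)Oc1ccc([C:5]#[N+:4][S-:2])cc1`. It is a benzene ring with a trifluoromethoxy group on one side and, at the opposite ring position, a chain: C5 attached to the ring, a triple bond from C5 to N4, then S2 on N4. The formal charges sit on that chain: plus on N4, minus on S2. The other molecule is `Cl[C:8]#[CH:1]`: two carbons joined by a triple bond, with chlorine on C8 and hydrogen on C1. What comes out is `FC(F)(F)Oc1ccc(-[c:5]2[n:4][s:2][cH:1][c:8]2Cl)cc1`.

As drawn, from left to right, this step is a 1,3-dipolar cycloaddition of a nitrile sulfide to an alkyne.

Two bonds form, C5-C8 and S2-C1. The two ends of the chain, C5 and S2, each take up one carbon of the small molecule. Chlorine stays on C8 and hydrogen stays on C1, so the chlorine ends up on the ring carbon next to C5 and the hydrogen on the ring carbon next to S2. The product carries a five-membered ring with one nitrogen, one sulfur and three carbons, and the aryl group with its trifluoromethoxy substituent hangs on that ring. C5-N4 and C8-C1 are drawn triple on the left and stand as ring bonds on the right.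

Two things are open for anyone planning this step: the height of the climb and its place along the path. Barriers are counted from the complex of the two partners; unless something else is named they are given in electronic energy, in the gas phase, at B3LYP-D3(BJ)/def2-SVP. The bond orders are of Wiberg's kind, in the IAO basis.

Keep an eye on the gap between C5 and C8 and the gap between S2 and C1, the two places where new bonds have to appear. At 1% of the stretch of the path in which the bonds change the electronic energy at B3LYP-D3(BJ)/def2-SVP in the gas phase is 10.7 kcal/mol above the complex of the two partners, with C5-C8 at 2.72 Å (bond order 0.05), S2-C1 at 2.85 Å (0.08).

Where on the path does the transition state lie? The transition state comes at 23% of the stretch of the path in which the bonds change. Judged by how far the bond changes have come, the transition state is early. Along the path the bonds change in one stage.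

How high does the climb go? The calculation gives a 15.4 kcal/mol barrier in electronic energy above the complex of the two partners at B3LYP-D3(BJ)/def2-SVP in the gas phase, next to a 17.6 kcal/mol barrier in electronic energy above the complex of the two partners at ωB97M-V/def2-TZVP//B3LYP-D3(BJ)/def2-SVP in the gas phase.

Now look past the transition state. How do C5-C8 and S2-C1 stand on the other side of it? At 76% of the stretch of the path in which the bonds change the electronic energy at B3LYP-D3(BJ)/def2-SVP in the gas phase is 39.5 kcal/mol below the complex of the two partners, with C5-C8 at 1.58 Å (bond order 1.03), S2-C1 at 2.18 Å (0.93).

At 76% of that stretch the path is not yet at its end: the energy there lies 37.8 kcal/mol above the minimum at the product end of the path. The step as a whole comes with a reaction energy of -77.3 kcal/mol in electronic energy between the minima at the two ends of the path at B3LYP-D3(BJ)/def2-SVP in the gas phase. This step's reaction energy is better taken from ωB97M-V/def2-TZVP, which on the same geometries gives -85.7 kcal/mol.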